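Here is today's reaction: `[CH:7]#[N+:2][NH-:8].COB(OC)/[CH:6]=[CH:4]/C>>COB(OC)[C@@H:6]1[CH:7]=[N:2][NH:8][C@H:4]1C`. Start with what sits on each reacting atom. In `[CH:7]#[N+:2][NH-:8]` you have a chain of three atoms: C7 carries one hydrogen and is triple-bonded to N2, and N2 is joined to N8, which carries one hydrogen too. N2 bears a formal plus charge and N8 a formal minus charge, and neither end of the chain has any group beyond its hydrogen.

What about the other partner, `C/[CH:4]=[CH:6]/B(OC)OC`? Its double bond joins C6 and C4. C6 carries a boron atom with two methoxy groups on it, C4 carries a methyl group, and each of these two carbons also has one hydrogen.

Now look at the ends. The chain offers C7 and N8, the double bond offers C6 and C4. Which end meets which? The product `COB(OC)[C@@H:6]1[CH:7]=[N:2][NH:8][C@H:4]1C` tells you: C7 is bonded to the boron-bearing C6, and N8 is bonded to the methyl-bearing C4. So C7-C6 forms and N8-C4 forms, two new bonds, and a ring closes. Read around it and you find C6, C7, N2, N8 and C4: a ring of five atoms, with the boron group on C6, the methyl group on C4 and a hydrogen on N8.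

What happens to the multiple bonds? C6-C4 drops to a single bond. C7-N2, triple as drawn in the reactant, is a double bond in the product. Both formal charges are gone from the drawn product, and C6 and C4 each carry four different groups there. At the saddle point between these structures the reacting atoms form a ring of five atoms.

How high is the barrier to that saddle point? Energies are electronic, at B3LYP-D3(BJ)/def2-SVP; the barrier is counted from the complex of the two partners; each number in a solvent rests on single points at the gas-phase geometries and is set against the gas phase; 0.5 kcal/mol or less counts as about the same. For the step that closes this ring, the calculation finds a barrier of 10.6 kcal/mol in the gas phase. In the conductor-like model acetonitrile raises the barrier by 0.2 kcal/mol and toluene raises it by 0.1 kcal/mol: both count as about the same as in the gas phase. As drawn, the boron atom stays on C6 from one side of the arrow to the other. In SMD acetonitrile raises the barrier by 0.1 kcal/mol and toluene lowers it by 0.1 kcal/mol: both count as about the same as in the gas phase. Which of the two continuum models is used, the conductor-like one or SMD, moves the barrier by no more than 0.5 kcal/mol for either solvent. By charge is meant the IAO charge. The labelled atoms are C7, N2 and N8 of the chain and C6 and C4 of the double bond; at them C7-C6 and N8-C4 form, C6-C4 drops to a single bond, and C7-N2 goes from a triple to a double bond. The labelled atoms bear 0.26 e less charge, whatever its sign, at the transition state than at the reactant end of the path. In every 100 steps computed alike whose labelled atoms bear over 0.10 e less charge, signs aside, at the transition state, acetonitrile in the conductor-like model lowers the barrier in 31, raises it in 33 and leaves it about the same in 36: this step belongs to the 36 with about the same barrier; in SMD acetonitrile leaves this step's barrier about the same.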